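Let us begin at the whiteboard with what the forecaster could see: the two structures, the bonds that change, the level and the medium. What it could not see is any number from the calculation.

So we draw the step on the board: `CC(C)O[C@@H:3]1[C:9](C)=[CH:7][S:5]1>>CC(C)O/[CH:3]=[C:9](\C)[CH:7]=[S:5]`. On the left we have a four-membered ring made of S5, C3, C9 and C7. C3 bears the isopropoxy group and one hydrogen. C9 bears a methyl group, and C7 bears one hydrogen. C9 and C7 share the double bond of the ring. On the right the ring is gone, and a chain runs from the oxygen through C3, C9 and C7 out to S5. We can write the changes on the board one by one. S5-C3 breaks. S5-C7 rises to a double bond. C9-C3 rises to a double bond. C7-C9 drops to a single bond. The step drawn here, read from left to right, is a four-electron ring opening of a 2H-thiete.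

What would somebody make of this with the structures alone? The forecaster reasoned that the long and weak carbon-sulfur bond would make the opening easier. The forecaster thought that the alkoxy group on C3 would act as a strong donor at the very carbon that loses sulfur. That donor should stabilise the electron-poor character developing at C3. The forecaster argued that the group would also mix its lone pair into the antibonding orbital of the breaking bond. Both features should lower the barrier noticeably. The forecaster guessed one figure for that barrier. It guessed one figure for S5-C3 at the transition state too. The forecaster reasoned that the ring ends would need substantial torsion before the pi system could reorganise. It concluded that this torsion would keep the transition state central.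

Now we turn to the calculation, and we take the breaking bond by itself. The calculation characterises the top of the path by a single imaginary frequency of 257i cm-1. The optimised structures have an S5-C3 distance of 1.95 Å at the reactant end of the path and an S5-C3 distance of 2.47 Å at the transition state. The forecast of 2.30 Å for S5-C3 was 0.17 Å too short.

What do all four bonds look like at the top of the climb? We need a yardstick on the board: by bond order is meant the Wiberg bond order in the IAO basis, by charge the IAO charge, at B3LYP-D3(BJ)/def2-SVP. The two bonds to sulfur show S5-C3 with a bond order of 0.49 at the transition state and S5-C7 with a bond order of 1.30. The two carbon-carbon bonds show C9-C3 with a bond order of 1.15 and C7-C9 with a bond order of 1.61. S5-C3 has covered 52% of the way to its product bond order. On the position along the path, the blind forecast that the transition state would be central holds: the saddle point is central. Along the path the bonds change in one stage.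

Where do the charges stand on the two atoms of the breaking bond? One atom goes from 0.01 e on S5 at the reactant end of the path to -0.19 e on S5 at the transition state. The other goes from 0.07 e on C3 at the reactant end of the path to 0.16 e on C3 at the transition state.

Now we come to the question of height, and we write the convention on the board: the level is ωB97M-V/def2-TZVP//B3LYP-D3(BJ)/def2-SVP in the gas phase and the energies are given in electronic energy, unless something else is named; a barrier is counted from the minimum at the reactant end of the path. The whole opening comes with a -7.3 kcal/mol reaction energy in electronic energy between the minima at the two ends of the path at ωB97M-V/def2-TZVP//B3LYP-D3(BJ)/def2-SVP in the gas phase. How high is the climb on the way there? Written out across the levels, the barrier in electronic energy above the minimum at the reactant end of the path in the gas phase, always with the saddle point and the minima on both sides as optimised at B3LYP-D3(BJ)/def2-SVP, comes to 8.7 kcal/mol at B3LYP-D3(BJ)/def2-SVP, 8.1 kcal/mol at B3LYP-D3(BJ)/6-31G(d), 12.8 kcal/mol at ωB97X-D/6-311+G(d,p), 12.9 kcal/mol at ωB97X-D/def2-SVP and 13.8 kcal/mol at ωB97M-V/def2-TZVP. The blind forecast of 24.0 kcal/mol for the barrier in electronic energy above the minimum at the reactant end of the path at ωB97M-V/def2-TZVP//B3LYP-D3(BJ)/def2-SVP in the gas phase was 10.2 kcal/mol too high.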